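A: The forecaster had the two structures, the list of bonds that change, the level and the medium. It had no energy, no length and no charge from the calculation. Here is the step: `C[C:3]1=[CH:6][C:4](=O)[C@:2]1(C)C(F)(F)F>>C/[C:3]([CH:6]=[C:4]=O)=[C:2](\C)C(F)(F)F`.

B: Read the left side for me.

A: The reactant holds a four-membered ring. C4 carries the carbonyl oxygen, C3 a methyl group, C6 one hydrogen, and C2 both a methyl group and a trifluoromethyl group.

B: And going across the arrow?

A: C4-C2 breaks, C4-C6 rises to a double bond, C3-C2 rises to a double bond, and C6-C3 drops to a single bond.

As drawn, from left to right, this step is an electrocyclic ring opening of a cyclobutenone to a vinylketene.

B: What did the forecaster make of the height of the barrier from that alone?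

A: The forecaster reasoned that the two groups on C2 should weaken the breaking bond. It reasoned that they should also stabilize radicaloid or allylic character at C2, and that this should lower the barrier relative to an unsubstituted ring.

B: Was anything pulling the other way?

A: The forecaster expected the trifluoromethyl group to rotate inward toward the ketene hydrogen. That motion was thought to cost some energy. The forecaster judged that these two effects should settle into one estimate for the free energy of activation.

B: And the look of the transition state?

A: The forecaster expected the process to be close to thermoneutral, with bond stretching and torsion running in one concerted motion. It reasoned that the transition state should therefore sit roughly midway along the path. It guessed a C4-C2 distance stretched beyond a normal single bond and short of full separation. The forecaster judged that such a transition state should count as central.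

B: Now the calculation. What kind of path does it find?

A: The saddle point has a single imaginary frequency of 396i cm-1, and the path has a single stage.

B: How high is the climb?

A: Unless something else is named, an energy here is a free energy (harmonic, 1 M) at ωB97M-V/def2-TZVP on geometries from B3LYP-D3(BJ)/def2-SVP in the gas phase, and a barrier is counted from the minimum at the reactant end of the path. With the saddle point and the minima on both sides kept as optimised at B3LYP-D3(BJ)/def2-SVP, the barrier in free energy (harmonic, 1 M) above the minimum at the reactant end of the path in the gas phase comes to 25.4 kcal/mol at B3LYP-D3(BJ)/def2-SVP, 25.8 kcal/mol at B3LYP/6-31G(d), 29.0 kcal/mol at M06-2X/6-31G(d), 28.6 kcal/mol at PBE0-D3(BJ)/def2-SVP and 28.2 kcal/mol at ωB97M-V/def2-TZVP. The blind forecast of 28.0 kcal/mol for the barrier in free energy (harmonic, 1 M) above the minimum at the reactant end of the path at ωB97M-V/def2-TZVP//B3LYP-D3(BJ)/def2-SVP in the gas phase was 0.2 kcal/mol too low, which counts as a hit.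

B: And where does the path end?

A: Between its two ends the calculation places a 4.6 kcal/mol reaction energy in free energy (harmonic, 1 M) between the minima at the two ends of the path at ωB97M-V/def2-TZVP//B3LYP-D3(BJ)/def2-SVP in the gas phase. At this level and between these minima, the step is more uphill than the forecaster's guess of close to thermoneutral.

B: Does a continuum medium change the picture of the climb?

A: Going from the gas phase to the SMD (solvation model based on density) continuum model of acetonitrile at B3LYP-D3(BJ)/def2-SVP, in electronic energy, moves the barrier, counted from the reactant at its lowest located minimum, by 1.0 kcal/mol, which counts as about the same. Going from the gas phase to a conductor-like polarizable continuum model of toluene at B3LYP-D3(BJ)/def2-SVP, in electronic energy, moves the barrier, counted from the reactant at its lowest located minimum, by 0.6 kcal/mol, which counts as about the same, and going from the gas phase to the SMD (solvation model based on density) continuum model of toluene at B3LYP-D3(BJ)/def2-SVP, in electronic energy, moves the barrier, counted from the reactant at its lowest located minimum, by 0.6 kcal/mol, which counts as about the same.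

B: Then the geometry. What happens to the breaking bond?

A: The optimised structures have C4-C2 at 1.58 Å at the reactant end of the path and C4-C2 at 2.21 Å at the transition state. The forecast of 2.10 Å for C4-C2 was 0.11 Å too short, which counts as a hit.

B: How do the two ends of that bond look electronically?

A: Charges are IAO charges and bond orders are Wiberg bond orders in the IAO basis, at B3LYP-D3(BJ)/def2-SVP. The carbonyl carbon appears as C4 with a charge of 0.37 e at the reactant end of the path and C4 with a charge of 0.41 e at the transition state. Its partner appears as C2 with a charge of -0.07 e at the reactant end of the path and C2 with a charge of -0.14 e at the transition state.

B: And the bond orders around the ring at the saddle point?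

A: The three remaining bonds of the step show a C4-C6 bond order of 1.35, a C3-C2 bond order of 1.29 and a C6-C3 bond order of 1.39. The breaking bond stands at a C4-C2 bond order of 0.34, and C4-C2 has covered 65% of the way to its product bond order.

B: So where on the path does the saddle point lie?

A: The blind forecast that the transition state would be central does not hold: the saddle point is late.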